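`C[N+:4](C)([CH2:6][CH:5]=[CH2:2])[CH-:9][c:8]1c(F)c(F)c(F)c(F)c1F`

Two methyl groups sit on the reacting nitrogen N4 in the step `C[N+:4](C)([CH2:6][CH:5]=[CH2:2])[CH-:9][c:8]1c(F)c(F)c(F)c(F)c1F>>C[N:4](C)[C@@H:9]([CH2:2][CH:5]=[CH2:6])[c:8]1c(F)c(F)c(F)c(F)c1F`. The step drawn here, read from left to right, is a [2,3]-sigmatropic rearrangement of an allylic sulfonium or ammonium ylide. The reactant `[CH2:2]=[CH:5][CH2:6][N+:4](C)(C)[CH-:9][c:8]1c(F)c(F)c(F)c(F)c1F` has no net charge but carries two formal charges on adjacent atoms: N4 is a quaternary ammonium nitrogen with the positive charge, and C9, bonded to it, is a carbanionic carbon with the negative charge. Besides N4, C9 bears one hydrogen and a benzene ring, attached through C8, with a fluorine atom on each of the ring's other five carbons. The remaining substituent on N4 is an allyl group: the methylene carbon C6 is bonded to N4, the methine carbon C5 is bonded to C6, and the terminal methylene carbon C2 is doubly bonded to C5. Four bonds between these labelled atoms change as drawn. C6-N4 breaks, and C2-C9 forms. C2-C5 drops to a single bond, and C5-C6 rises to a double bond. The product `[CH2:6]=[CH:5][CH2:2][C@@H:9]([c:8]1c(F)c(F)c(F)c(F)c1F)[N:4](C)C` is an uncharged tertiary amine in which C9 is a stereocentre bearing N4, C2, C8 and one hydrogen, while C6 is now the terminal methylene carbon of the alkene. The class here is one where one molecule passes through the saddle point; the barriers stand above the reactant at its lowest located minimum, and B3LYP-D3(BJ)/def2-SVP, gas phase, supplied energies, geometries and harmonic frequencies. The zero-point energy is the vibrational energy left at absolute zero; the saddle point's share less the starting point's is added to the electronic barrier. This step's correction, -1.2 kcal/mol, is the barrier with zero-point energy, 1.1 kcal/mol, less the electronic barrier, 2.3 kcal/mol. Among 67 steps of this class the correction runs from -1.5 kcal/mol to -0.6 kcal/mol in four cases of five, with -0.9 kcal/mol as its median; the step told here lies inside that range. With 0.9 kcal/mol taken off, the electronic barrier met the barrier with zero-point energy within 0.6 kcal/mol in at least four of five counted steps; the same serves for a further step of the class. Tried on this step: 2.3 kcal/mol with 0.9 kcal/mol taken off comes to 1.4 kcal/mol; the calculation gives 1.1 kcal/mol: 0.3 kcal/mol off, inside the margin.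

How often such an estimate holds was counted on some computed cases of the class; for further cases it may hold less often.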